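`CC(=O)c1ccc(-c2cccc[c:9]2[N+:3]#[C-:2])cc1`

How far along its path does the saddle point of this step lie, and where does that place the step among others of its class?

As drawn, the reacting atoms are C9, a carbon of a benzene ring, and the two atoms of the isocyano group on it: N3 is bound to C9, and C2 stands at the free end of the group. On one side of C9, the neighbouring ring carbon carries a further benzene ring through a single bond. On the other side, the neighbouring ring carbon carries a hydrogen. The further benzene ring bears an acetyl group, placed para to the single bond between the rings. The reaction as drawn is `CC(=O)c1ccc(-c2cccc[c:9]2[N+:3]#[C-:2])cc1>>CC(=O)c1ccc(-c2cccc[c:9]2[C:2]#[N:3])cc1`.

As drawn, from left to right, this step is a rearrangement of an isocyanide to a nitrile.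

In the reactant, N3 is joined to C2 by a triple bond. N3 carries a formal positive charge and C2 a formal negative charge, and C2 bears no other substituent. The group is thus attached to the ring through its nitrogen. In the product, the two atoms stand in the opposite order on the ring: C9 is joined to C2, C2 is joined to N3 by a triple bond, and N3 stands at the free end. The formal charges are gone, and the group on C9 is a cyano group, attached through its carbon.

Two bonds change between these structures. C9-C2 forms. C9-N3 breaks. Both changes belong to the same step, and C9 is the atom they share. The bond between the nitrogen and the carbon of the group is drawn triple on both sides, and it stays out of the list of changes. The two benzene rings, the single bond between them and the acetyl group appear the same on both sides, and the atoms of reactant and product are the same atoms. One molecule enters the step and one molecule leaves it, and the two are isomers.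

The path was followed from the saddle point down to both ends. The question put to it concerns C9-C2 and C9-N3: how far has each come at the saddle point?

Energies are electronic, at B3LYP-D3(BJ)/def2-SVP in the gas phase, counted from the minimum at the reactant end of the path; how far a bond has come means the share made of its change in Wiberg bond order between the path's two ends.

42.6 kcal/mol up to the saddle point, -19.4 kcal/mol from end to end of the path.

At the saddle point C9-C2 measures 1.64 Å (bond order 0.69) and C9-N3 measures 1.78 Å (bond order 0.45).

61%: so far, on the mean, the two forming and breaking bonds have come at the saddle point; over 195 steps of the class, computed alike, the median is 61%, and the middle eight tenths run from 53% to 62%: this step lies at that median.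

Its class beside two others computed alike, in the order of their median reaction energies; each gives that median and the median of how far the bonds have come at the saddle points: 120 steps of the kind an epoxidation of an alkene by a peracid (the Prilezhaev reaction): -52.6 kcal/mol, 28%; this step's own class, 195 steps: -19.3 kcal/mol, 61%; 408 steps of the kind a cheletropic loss of sulfur dioxide from a 3-sulfolene to a diene: +1.1 kcal/mol, 54%.

Within 8 points of the median of this step's class: there lie eight of ten or more of its steps, and so much a next step of the class has to allow for. At the more reliable ωB97M-V/def2-TZVP the median reaction energy for the cheletropic loss of sulfur dioxide from a 3-sulfolene to a diene would be about +14 kcal/mol in place of +1.1 kcal/mol.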